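The step `[H]\N=[C:1](N)/[C:7](C)=[N:3]\[CH:2]=[CH:9]\N>>[H]/N=[C:1](/N)[CH:9](N)[CH:2]=[N+:3]=[C-:7]C` has C1-C9 to make and C1-C7 to break: how far and which way is its barrier corrected, and what margin is to be kept on a further step of its class?

A carbon-carbon bond forms, a carbon-carbon bond breaks, a carbon-nitrogen single bond becomes a double bond and a carbon-carbon double bond becomes a single bond: this pattern the step shares with the other members of its class, steps that start from one molecule, all from a public data set, all recomputed at one level. The class takes in which changing bonds share an atom and leaves out all else in a structure; in size the members go up to 9 non-hydrogen atoms.

The reactant is one open chain, neutral as drawn, with its reacting atoms in the order C1, C7, N3, C2, C9. C1 carries an imino group and an amino group, and its third neighbour is C7. C7 carries a methyl group and stands double-bonded to N3. N3 is single-bonded to C2, a carbon with one hydrogen, and C2 is double-bonded to C9, which carries one hydrogen and an amino group. C1 and C9 are the two ends of this chain, separated by three atoms. In the step, C1 exchanges its partner: C1-C7 breaks and C1-C9 forms. C2-C9 drops to a single bond, and C2-N3 rises to a double bond. In the product, C9 bears four single bonds, to C1, C2, its amino nitrogen and its hydrogen. N3 stands between two double bonds and carries a formal positive charge. C7 has lost its bond to C1, bears the methyl group and N3 alone, and carries a formal negative charge.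

The two barriers told here count from the minimum at the reactant end of the path; in this class one molecule passes through the saddle point; all at B3LYP-D3(BJ)/def2-SVP, geometries and harmonic frequencies too, as an ideal gas at 298.15 K and 1 atm. Three terms lead from the electronic barrier to the free energy of activation: zero-point energy, thermal enthalpy, and minus the temperature times the entropy, each as a change. The electronic barrier of this step, 57.4 kcal/mol, becomes 57.1 kcal/mol in free energy: the correction amounts to -0.3 kcal/mol. 36 steps counted for the class: a median correction of -2.3 kcal/mol, four in five between -3.8 kcal/mol and -0.8 kcal/mol; this step's correction lies over that range. Taking 2.3 kcal/mol off the electronic barrier of each of these steps gave the one in free energy to within 1.5 kcal/mol in at least four cases in five: the margin to keep. On this step the rule predicts 55.1 kcal/mol, the calculation finds 57.1 kcal/mol, 2.0 kcal/mol away, outside the margin.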